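What a forecaster can see of this step is the drawing, the bonds that change, the level and the medium: `CO[C@@H]1[C@@H]([N+](=O)[O-])[C@:5]2(C)[N:6]=[N:8][C@H:7]1[N:3]=[N:9]2>>CO[C@@H]1[C@@H]([N+](=O)[O-])[C:5](C)=[N:6][N:8]=[CH:7]1.[N:3]#[N:9]`. Every computed number stays hidden from it. The step drawn here, read from left to right, is a retro-Diels-Alder loss of dinitrogen from the bicyclic adduct of an azine and an alkene.

In the reactant `CO[C@H]1[C@H:7]2[N:8]=[N:6][C@:5](C)([N:9]=[N:3]2)[C@@H]1[N+](=O)[O-]`, the bridgeheads C5 and C7 are joined by three bridges. Two of them are doubly bonded nitrogen pairs, N6 with N8 and N3 with N9, and the third is a saturated two-carbon bridge. C5 carries a methyl group and C7 carries a hydrogen. The carbon bonded to C5 bears the nitro group, and the carbon bonded to C7 bears the methoxy group. C5-N9 and N3-C7 break, and N3 and N9 leave as dinitrogen. C5-N6 and C7-N8 rise to double bonds, while N8-N6 drops to a single bond. The remaining product `CO[C@H]1C=NN=C(C)[C@@H]1[N+](=O)[O-]` is a six-membered ring carrying the methyl, methoxy and nitro groups.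

From these structures the forecaster reasoned that the step should be strongly downhill. It argued that the opening of the bicyclic skeleton, an exceptionally stable diatomic and new conjugation at C5 and C7 should all add to the driving force. It concluded that the transition state should be early. The forecaster also reasoned that the two breaking bonds should stretch unequally. It thought that the quaternary bridgehead C5 should tolerate radical or cationic character better than the secondary bridgehead C7. It expected C5-N9 to be the longer of the two at the transition state. It judged that the nitro group beside C5 and the methoxy group beside C7 would narrow this asymmetry without reversing it. For the barrier, the forecaster reasoned that two carbon-nitrogen bonds would have to weaken before the new triple bond and the azine conjugation paid back. It expected a cost below that of a simple bond homolysis. It also thought that the second nitrogen bridge and the conjugation gained would lower the cost relative to an all-carbon analogue. It guessed a value for the barrier and a length for each breaking bond.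

Now the energetics: unless the sentence names something else, read every energy as electronic energy with zero-point energy at ωB97M-V/def2-TZVP on geometries from B3LYP-D3(BJ)/def2-SVP in the gas phase and every barrier as measured from the reactant at its lowest located minimum. The overall step has a reaction energy that comes to -41.4 kcal/mol in electronic energy with zero-point energy between the separate, relaxed molecules of the two sides at ωB97M-V/def2-TZVP//B3LYP-D3(BJ)/def2-SVP in the gas phase. For the ascent, the computed path has a barrier that comes to 10.3 kcal/mol in electronic energy with zero-point energy above the reactant at its lowest located minimum at ωB97M-V/def2-TZVP//B3LYP-D3(BJ)/def2-SVP in the gas phase. The blind forecast of 28.0 kcal/mol for the barrier in electronic energy with zero-point energy above the reactant at its lowest located minimum at ωB97M-V/def2-TZVP//B3LYP-D3(BJ)/def2-SVP in the gas phase was 17.7 kcal/mol too high.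

Next comes the geometry of the breaking bonds. The computed path has C5-N9 measuring 1.49 Å at the reactant end of the path, and the saddle point has C5-N9 measuring 1.85 Å at the transition state. The forecast of 2.15 Å for C5-N9 was 0.30 Å too long. On the side of C7, the path has N3-C7 measuring 1.47 Å at the reactant end of the path, and the saddle point has N3-C7 measuring 1.77 Å at the transition state. The forecast of 2.05 Å for N3-C7 was 0.28 Å too long. Side by side, N3-C7 at the transition state, 1.77 Å, is shorter than C5-N9, 1.85 Å.

The bonding at the saddle point needs a convention: charges are IAO charges and bond orders are Wiberg bond orders in the IAO basis, at B3LYP-D3(BJ)/def2-SVP. The two breaking bonds show C5-N9 with a bond order of 0.54 at the transition state and N3-C7 with a bond order of 0.60. The leaving unit appears as N9-N3 with a bond order of 2.34, beside N8-N6 with a bond order of 1.56. The carbon-nitrogen bonds of the ring stand at C5-N6 with a bond order of 1.25 and C7-N8 with a bond order of 1.26. Along the path the bonds change in one stage. How far has the step come at this point? C5-N9 stands at 44% of its change in bond order at the transition state, and N3-C7 stands at 39% of its change in bond order. The two breaking bonds have made 41% of their change in bond order on average. The blind forecast that the transition state would be early does not hold: this is a central transition state.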